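`Cc1[o+][c-:2][n:6]([CH:5]=O)c1O`

A formyl group sits on N6, directly beside the ring carbon C2, in the step `Cc1[o+][c-:2][n:6]([CH:5]=O)c1O>>Cc1o[c:2]([CH:5]=O)[n:6]c1O`. The class of this step gathers steps that start from one molecule, drawn from a public data set and recomputed alike, in each of which, as here, a carbon-carbon bond forms and a carbon-nitrogen bond breaks. Membership goes by the changing bonds and by which of them share an atom, not by what else the molecule bears; the largest member has 10 non-hydrogen atoms. The reactant is a five-membered ring built from a positively charged oxygen, C2, N6 and two further carbons. The formal negative charge stands on C2, which lies between that oxygen and N6 and carries neither a hydrogen nor a substituent. Of the two remaining ring carbons, the one bonded to the ring oxygen bears a methyl group and the one bonded to N6 bears a hydroxy group. N6 has three bonds: to C2, to the hydroxy-bearing carbon and to C5. C5 is the formyl carbon, with one hydrogen, a double bond to its oxygen and its single bond to N6. C2 and N6 are direct neighbours in the ring. In the step C5-N6 breaks and C2-C5 forms, and the two bonds share C5. The product bears the formyl group on C2 through the new bond, N6 carries no substituent, and the drawing shows no formal charge. Both barriers are electronic energies in the gas phase, counted from the minimum at the reactant end of the path, on geometries from B3LYP-D3(BJ)/def2-SVP. Between M06-2X/def2-TZVP and ωB97M-V/def2-TZVP this step's barrier moves by +0.3 kcal/mol: from 35.6 kcal/mol to 35.9 kcal/mol. The 155 steps of its class computed alike show -0.4 kcal/mol in the median for that change, eight of ten between -1.3 kcal/mol and +1.2 kcal/mol: this step lies inside that span. The class's median move is small, -0.4 kcal/mol, so it is the allowance that counts; for a next step of this class computed alike, add the class's median to its barrier at M06-2X/def2-TZVP and allow 1.6 kcal/mol either way for the barrier at ωB97M-V/def2-TZVP: in the class itself that held for eight of ten or more of the steps. With nothing added this step's barrier at M06-2X/def2-TZVP lies 0.3 kcal/mol from the one at ωB97M-V/def2-TZVP; the class's median brings it to 35.2 kcal/mol, which is 0.7 kcal/mol off: within the allowance; for this one step adding the median widens the miss. This step is one of the 155 steps counted.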